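Which groups sit on or next to the reacting atoms? The methoxy member, as drawn, shows the ring that all five share: `CO[C:9]1=[C:2](C)[CH2:1]O[CH2:5]1>>CO[c:9]1[c:2](C)[cH:1]o[cH:5]1.[H][H]`. The ring has five atoms: C1, C2, C9, C5 and one oxygen. C1 and C5 are its two saturated carbons, each bonded to that oxygen, and they carry the departing hydrogens H1 and H5. C2, next to C1, bears a methyl group. C9, next to C5, bears the group that varies.

What must change is the same in every member. H1-H5 forms, while H1-C1 and C5-H5 break. In the ring, C1-C2 and C9-C5 gain double-bond character and C2-C9 drops to a single bond, which leaves a furan and a hydrogen molecule.

What, then, differs? Only the group on C9, beginning with the atom that links it to the ring. In `CO[C:9]1=[C:2](C)[CH2:1]O[CH2:5]1` that atom is an oxygen, which bears a methyl group. In `COC(=O)c1ccc([C:9]2=[C:2](C)[CH2:1]O[CH2:5]2)cc1` and `COc1ccccc1[C:9]1=[C:2](C)[CH2:1]O[CH2:5]1` it is a carbon of a benzene ring. The 4-(methoxycarbonyl)phenyl member has its ester group opposite the link, and the 2-methoxyphenyl member has its methoxy group right beside the link. In `CC[C:9]1=[C:2](C)[CH2:1]O[CH2:5]1` and `COC(=O)C[C:9]1=[C:2](C)[CH2:1]O[CH2:5]1` it is a saturated methylene carbon, which ends in a methyl group in the ethyl member and in the ester group in the (methoxycarbonyl)methyl member. That makes three kinds of link. Each group is bonded to C9 and to neither C1 nor C5.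

Should a group on C9 matter at all? The forecaster reasoned that C5 would become electron-deficient as H5 departed. It reasoned that a group able to push electron density toward C5 should lower the barrier, and that an inductively withdrawing group should raise it. The forecaster judged the methoxy group the strongest donor and expected the lowest barrier for it. The 2-methoxyphenyl group should come next, as an aryl ring bearing a donor. The 4-(methoxycarbonyl)phenyl group should come third, since the forecaster thought its ester would reduce the help of the ring. The ethyl group was thought to give only weak help and should come fourth. The (methoxycarbonyl)methyl group should have the highest barrier, since the forecaster reasoned that its ester would withdraw through the methylene with no conjugation to help.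

A sequence like that can only be tested against barrier heights on one common footing. Unless something else is named, an energy here is an electronic energy at ωB97M-V/def2-TZVP on geometries from B3LYP-D3(BJ)/def2-SVP in the gas phase, and a barrier is counted from the reactant at its lowest located minimum. The blind forecast that the barriers would rise in the order the methoxy member, the 2-methoxyphenyl member, the 4-(methoxycarbonyl)phenyl member, the ethyl member and the (methoxycarbonyl)methyl member stays open: the calculation does not settle it: in rising order of the barrier in electronic energy above the reactant at its lowest located minimum at ωB97M-V/def2-TZVP//B3LYP-D3(BJ)/def2-SVP in the gas phase: the 4-(methoxycarbonyl)phenyl member, 54.0 kcal/mol, and the 2-methoxyphenyl member, 54.4 kcal/mol, and the ethyl member, 54.8 kcal/mol, and the methoxy member, 54.8 kcal/mol, and the (methoxycarbonyl)methyl member, 55.0 kcal/mol, about the same.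

How wide is the whole spread? In the calculation the five members span a range of 1.0 kcal/mol between the lowest and the highest value of the barrier in electronic energy above the reactant at its lowest located minimum at ωB97M-V/def2-TZVP//B3LYP-D3(BJ)/def2-SVP in the gas phase in the series. Beside it stands a range of 1.1 kcal/mol between the lowest and the highest value of the barrier in electronic energy above the reactant at its lowest located minimum at B3LYP-D3(BJ)/def2-SVP in the gas phase in the series.

Does the energy of the overall conversion vary any more from member to member? In rising order of the reaction energy in electronic energy between the separate, relaxed molecules of the two sides at ωB97M-V/def2-TZVP//B3LYP-D3(BJ)/def2-SVP in the gas phase: the (methoxycarbonyl)methyl member, 15.7 kcal/mol, and the 4-(methoxycarbonyl)phenyl member, 15.7 kcal/mol, and the ethyl member, 15.7 kcal/mol, and the 2-methoxyphenyl member, 15.8 kcal/mol, and the methoxy member, 15.8 kcal/mol, about the same.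

That leaves the saddle point itself. Where do the three hydrogen-bearing contacts stand there? The optimised structure has H1-H5 at 1.06 Å and H1-C1 at 1.51 Å and C5-H5 at 1.51 Å at the transition state of the methoxy member. Do the two breaking bonds look alike in the aryl members too? H1-C1 at the transition state of the 4-(methoxycarbonyl)phenyl member, 1.52 Å, and C5-H5, 1.50 Å, are about the same. H1-C1 at the transition state of the 2-methoxyphenyl member, 1.53 Å, is longer than C5-H5, 1.49 Å.

Lengths alone leave open how far each bond has changed, and that needs a second measure. By bond order is meant the Wiberg bond order in the IAO basis, at B3LYP-D3(BJ)/def2-SVP. Take the methoxy member again: H1-C1 stands at 51% of its change in bond order at the transition state of the methoxy member, and C5-H5 stands at 51% of its change in bond order. At the transition state of the methoxy member, C5-H5 and H1-C1 are about equally far along.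

The 2-methoxyphenyl member, with its two lengths apart, needs the same test. H1-C1 stands at 52% of its change in bond order at the transition state of the 2-methoxyphenyl member, and C5-H5 stands at 50% of its change in bond order. H1-C1 and C5-H5 are about equally far along at the transition state of the 2-methoxyphenyl member.

One question remains: where on the path does the saddle point lie across the series? The transition state is central in all five members.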